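`C/[N+:7]([CH2-:1])=[CH:6]/C.C[C:8](C)=[CH:5]C(F)(F)F`

What happens to the barrier of a ring closure when a single oxygen atom is slipped between the alkene carbon C5 and its fluorinated group? Take the reaction as drawn for the trifluoromethyl member: `C/[N+:7]([CH2-:1])=[CH:6]/C.C[C:8](C)=[CH:5]C(F)(F)F>>C[N:7]1[CH2:1][C:8](C)(C)[C@@H:5](C(F)(F)F)[C@H:6]1C`. You have the dipole `C/[N+:7]([CH2-:1])=[CH:6]/C` on one side, with its methylene end C1 and its carbon C6 both joined to N7, and the alkene `C[C:8](C)=[CH:5]C(F)(F)F` on the other. Two bonds form, C6-C5 and C1-C8, and a five-membered ring closes through N7. Now swap the alkene for `C[C:8](C)=[CH:5]OC(F)(F)F`, and you have the trifluoromethoxy member. Where does the change sit? On C5 itself, an atom that gains a bond in this step, while C8 carries its two methyl groups in both members.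

Three questions are open. How does the barrier respond? What happens at the transition state to C6-C5, the bond that ends on C5? And what of C1-C8, which ends on the neighbour of C5?

Now the energies: what follows is electronic energy at ωB97M-V/def2-TZVP on geometries from B3LYP-D3(BJ)/def2-SVP in the gas phase, with each barrier counted from the separated molecules, wherever nothing else is named. Going from the trifluoromethyl member to the trifluoromethoxy member raises the barrier in electronic energy above the separated molecules at ωB97M-V/def2-TZVP//B3LYP-D3(BJ)/def2-SVP in the gas phase by 2.5 kcal/mol, from 2.8 kcal/mol to 5.3 kcal/mol.

Next, look at each transition state in turn. Each is exo, with the reacting atoms in a ring of five atoms. Begin with C6-C5, the bond that touches the changed carbon. How long is it in the two members? C6-C5 at the transition state of the trifluoromethoxy member, 2.51 Å, is shorter than that bond at the transition state of the trifluoromethyl member, 2.62 Å. For a second measure, bond orders are Wiberg bond orders in the IAO basis, at B3LYP-D3(BJ)/def2-SVP. How much of its change has this bond made? The share of its change in bond order that C6-C5 has made at the transition state of the trifluoromethoxy member, 26%, is larger than that at the transition state of the trifluoromethyl member, 20%.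

Turn then to C1-C8, on the neighbouring carbon. Its distance comes next: C1-C8 at the transition state of the trifluoromethoxy member, 2.39 Å, is shorter than that bond at the transition state of the trifluoromethyl member, 2.44 Å. And its progress? The share of its change in bond order that C1-C8 has made at the transition state of the trifluoromethyl member, 27%, and that at the transition state of the trifluoromethoxy member, 29%, are about the same. How do the two new bonds stand against each other in the trifluoromethoxy member? At the transition state of the trifluoromethoxy member, C1-C8 and C6-C5 are about equally far along.

Where on the path do you find the two saddle points? The transition state is early in both members. And where does the step end, once the ring is closed? The reaction energy in electronic energy between the separate, relaxed molecules of the two sides at ωB97M-V/def2-TZVP//B3LYP-D3(BJ)/def2-SVP in the gas phase for the trifluoromethoxy member, -71.0 kcal/mol, is lower than that for the trifluoromethyl member, -69.5 kcal/mol.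

The same pair has a second set of barriers: the barrier in electronic energy above the separated molecules at B3LYP-D3(BJ)/def2-SVP in the gas phase for the trifluoromethyl member, -2.1 kcal/mol, is lower than that for the trifluoromethoxy member, 1.1 kcal/mol.

And the C6-C5 distance at the transition state: how does it go with the barrier?

In this pair the lower barrier in electronic energy above the separated molecules at ωB97M-V/def2-TZVP//B3LYP-D3(BJ)/def2-SVP in the gas phase goes with the longer C6-C5 distance at the transition state.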